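`c1coc([C@@H:6]([CH:8]=[CH2:2])[O:4][C:7]#[N:3])c1`

The furan ring, a ring of five atoms with one oxygen among them, is attached to C6 through the ring carbon next to that oxygen. In the reactant `[CH2:2]=[CH:8][C@@H:6]([O:4][C:7]#[N:3])c1ccco1`, C6 also carries one hydrogen, O4 and a vinyl group made up of C8 and C2, so C6 is a stereocentre with four different groups. C8 bears one hydrogen and is doubly bonded to C2, the terminal methylene carbon. Apart from hydrogen, neither C8 nor C2 carries a substituent. O4 links C6 to C7, and C7 is triply bonded to N3, so the oxygen on C6 bears a cyano group. With labels on the reacting atoms, the reaction is `c1coc([C@@H:6]([CH:8]=[CH2:2])[O:4][C:7]#[N:3])c1>>c1coc(/[CH:6]=[CH:8]\[CH2:2][N:3]=[C:7]=[O:4])c1`.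

The nitrogen of the cyano group becomes bonded to the methylene carbon of the vinyl group: N3-C2 forms. At the other end of the chain, O4-C6 breaks, and the stereocentre is gone. Within the former cyano unit, C7-O4 rises to a double bond and N3-C7 drops to a double bond. Within the allyl unit, C6-C8 rises to a double bond and C8-C2 drops to a single bond. At the transition state, the atoms N3, C7, O4, C6, C8 and C2 form a ring of six atoms. The product `[O:4]=[C:7]=[N:3][CH2:2]/[CH:8]=[CH:6]\c1ccco1` is an isocyanate whose nitrogen sits on the methylene carbon C2. The furan ring stays on C6, which now bears one hydrogen and is an alkene carbon. C8 keeps its hydrogen and joins that alkene to the methylene carbon. The alkene is drawn in the (Z) form.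

For this reaction's class there is a card, counted over 48 reactions that we computed ourselves; as drawn, each is a [3,3]-sigmatropic rearrangement of an allylic cyanate or thiocyanate to an isocyanate or isothiocyanate, and each has a path that joins its two ends; all of them are computed here along the path that forms the new stereogenic double bond in the (Z) form, and start from an allyl cyanate or allyl thiocyanate. At ωB97M-V/def2-TZVP//B3LYP-D3(BJ)/def2-SVP in the gas phase, all energies are electronic; a barrier counts from the minimum at the reactant end of the path. On the card the middle eight tenths of the barriers run from 14.2 kcal/mol to 19.8 kcal/mol, around a median of 17.6 kcal/mol. How far such an estimate carries, the members show: left out in turn and given the median of the others, they are missed by 2.0 kcal/mol on the mean; for 67% of them the estimate lies within two kcal/mol. For this reaction the estimate, the median of the other members, is 17.6 kcal/mol. The barrier from the calculation itself is 13.9 kcal/mol. This barrier lies under the lower end of the span in which eight of ten of the card's barriers lie. The estimate came out 3.7 kcal/mol too high, a miss larger than the card's mean error of 2.0 kcal/mol. At the saddle point, for N3-C2 eight of ten of the card's reactions have 2.40 Å to 2.65 Å, the card estimates 2.56 Å, and the calculation gives 2.77 Å; for O4-C6 eight of ten of the card's reactions have 1.97 Å to 2.13 Å, the card estimates 2.05 Å, and the calculation gives 2.01 Å. The saddle point is early, judged by how far the bond changes have come.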